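`C[C:1]#[N+:6][O-:7].C[CH:2]=[S:3]`

Keep your eye on the ring of five atoms that the reacting atoms form at the saddle point: C1, N6, O7, C2 and S3. Where do those atoms come from? Here is the reaction, with labels on them: `C[C:1]#[N+:6][O-:7].C[CH:2]=[S:3]>>C[C:1]1=[N:6][O:7][C@@H:2](C)[S:3]1`.

As drawn, from left to right, this step is a 1,3-dipolar cycloaddition of a nitrile oxide to a thiocarbonyl group.

Start on the left of the arrow. That partner is a chain of three heavy atoms, C1, N6 and O7, with C1 joined to N6 by a triple bond and N6 joined to O7 by a single bond. N6 carries a formal plus charge, O7 a formal minus charge. What sits on that chain? C1 bears a methyl group, and N6 and O7 bear nothing further. Now the right-hand partner. It has a double bond between C2 and S3. C2 bears a methyl group and one hydrogen, and S3 is joined to C2 alone. So each of the two reacting carbons has a methyl group on it, and apart from the hydrogen on C2 the partners carry no other substituent.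

Which bonds must form? Two: C1-S3 and O7-C2. Which end goes to which? As drawn, the sulfur S3 goes to C1, the carbon end of the chain, and the oxygen O7 goes to C2. What happens to the bonds already there? S3-C2 drops to a single bond. C1-N6 is a triple bond on the left of the arrow and a double bond on the right. N6-O7 is drawn as a single bond on both sides. The formal charges on N6 and O7 are gone in the product, which is drawn neutral, and every atom of both partners stays in it.

Follow the product's ring round: C1, N6, O7, C2, S3 and back to C1. C1 has its methyl group, a double bond to N6 and a single bond to S3. C2 has four different neighbours, namely O7, S3, its methyl group and its hydrogen, and the product is drawn with one configuration there. The two methyl-bearing ring atoms, C1 and C2, are separated by S3 on one side and by N6 and O7 on the other. Both new bonds, C1-S3 and O7-C2, belong to this one step.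

How far a bond has come means the share that it has made of its change in Wiberg bond order between the path's two ends; energies are electronic, at B3LYP-D3(BJ)/def2-SVP, in the gas phase, counted from the complex of the two partners. This step's barrier is 6.6 kcal/mol and its reaction energy -34.6 kcal/mol. The saddle point in numbers: C1-S3 2.48 Å (bond order 0.26) and O7-C2 2.27 Å (bond order 0.24). 25%: so far, on the mean, the two forming bonds have come at the saddle point; over 64 steps of the class, computed alike, the median is 23%, and the middle eight tenths run from 18% to 24%: this step lies at the upper edge of that span, within a point of its end. These steps split at their median reaction energy, -35.4 kcal/mol: the more downhill half has its saddle points at a median of 20%, the other half at 24%: in this class the bonds have come less far at the saddle points of the more downhill steps; this step is of the less downhill half. Three classes computed alike, in the order of their median reaction energies, each with that median and with the median of how far the bonds have come at its saddle points: this step's own class, 64 steps: -35.4 kcal/mol, 23%; 180 steps of the kind a 4 pi electrocyclic ring closure of a pentadienyl cation: -21.1 kcal/mol, 29%; 54 steps of the kind a loss of dinitrogen from a diazirine to a carbene: +2.2 kcal/mol, 37%. Eight of ten or more of the steps of this step's class keep within 5 points of its median; allow for as much on a next step of the class; less far the more downhill that next step is. For steps of this kind the more reliable ωB97M-V/def2-TZVP puts the reaction energy about 10 kcal/mol lower than B3LYP-D3(BJ)/def2-SVP does, which would make it about -45 kcal/mol for this step. At ωB97M-V/def2-TZVP the median reaction energy for this step's class would be about -45 kcal/mol in place of -35.4 kcal/mol. At ωB97M-V/def2-TZVP the median reaction energy for the loss of dinitrogen from a diazirine to a carbene would be about -3 kcal/mol in place of +2.2 kcal/mol, so over half of the steps counted for it are downhill, not uphill.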